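The question is how high the barrier of the step `C/[CH:3]=[CH:2]/[CH:5]=[CH:6]/Cl.CN(C)C(=O)C[CH:8]=[O:9]>>CN(C)C(=O)C[C@H:8]1[C@@H:3](C)[CH:2]=[CH:5][C@@H:6](Cl)[O:9]1` stands, how long the two forming bonds are at the transition state, and what that transition state looks like.

A forecaster working blind could see the structures, the bonds that change, the level and the medium; it could see no number of the calculation. As drawn, from left to right, this step is a hetero-Diels-Alder reaction of a diene with a heterodienophile. Partner A is `C/[CH:3]=[CH:2]/[CH:5]=[CH:6]/Cl`, which bears C2, C3, C5 and C6, and partner B is `CN(C)C(=O)C[CH:8]=[O:9]`, which bears C8 and O9. The structures show the following. C3 carries the methyl group, C6 carries the chlorine, and C8 is the aldehyde carbon with O9 as its oxygen. The dimethylamide group stands one carbon away from C8. C3-C8 and C6-O9 form as new bonds, which gives a ring of six atoms: C3, C2, C5, C6, O9 and C8. C2-C5 rises to a double bond, while C3-C2, C5-C6 and C8-O9 each drop to a single bond.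

The forecaster reasoned that C8 would be only modestly electrophilic because the amide group could not conjugate with the carbonyl. It reasoned that the chlorine on C6 would activate the diene only weakly. The forecaster judged that neither partner would be strongly polarised, and it concluded that the barrier would be that of an unactivated aldehyde. The forecaster expected C3-C8 to be the shorter bond at the transition state because C8 should be the more electrophilic site and the methyl-bearing C3 the more nucleophilic terminus. It expected C6-O9 to remain clearly longer because C6 should be sluggish under its chlorine and O9 should be only weakly nucleophilic. The forecaster assumed that the ring closure would be weakly exothermic or roughly thermoneutral, so it concluded that the transition state would be neither early nor late.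

Now to the calculation, starting from the geometry. The calculation locates an endo transition state whose reacting atoms form a ring of six atoms. It has a single imaginary frequency of 565i cm-1. Along the path stand C3-C8 at 1.99 Å at the transition state and C3-C8 at 1.54 Å at the product end of the path. The blind forecast of 2.12 Å for C3-C8 at the transition state turned out 0.13 Å too long, which counts as a hit. The carbon-oxygen bond shows C6-O9 at 2.07 Å and C6-O9 at 1.36 Å at the product end of the path. The blind forecast of 2.50 Å for C6-O9 at the transition state turned out 0.43 Å too long.

How far have the bonds come at this point? Charges are IAO charges and bond orders are Wiberg bond orders in the IAO basis, at B3LYP-D3(BJ)/def2-SVP. The two new bonds carry a C3-C8 bond order of 0.50 at the transition state and a C6-O9 bond order of 0.32. The bonds of the diene frame show a C2-C5 bond order of 1.43, a C3-C2 bond order of 1.34 and a C5-C6 bond order of 1.44. At the carbonyl stands a C8-O9 bond order of 1.40. C3-C8 stands at 51% of its change in bond order, and C6-O9 stands at 29% of its change in bond order. On average the two forming bonds stand at 40% of their change in bond order. At the transition state, C3-C8 is further along than C6-O9. Turning to the motion over the saddle point, of the stretching of the two forming bonds in the imaginary mode, C3-C8 makes up 73%. As for the look of the transition state, the blind forecast that the transition state would be central holds: this is a central transition state.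

How much charge passes between the partners? Partner A has given up 0.25 e of charge at the transition state, and partner B has taken up 0.25 e of charge at the transition state. The path carries C8 with a charge of 0.28 e at the reactant end of the path and C8 with a charge of 0.16 e at the transition state. Likewise it carries C6 with a charge of -0.15 e at the reactant end of the path and C6 with a charge of -0.02 e at the transition state. The frontier orbitals of the separate partners belong beside this: the gap from the HOMO of partner A to the LUMO of partner B at B3LYP-D3(BJ)/def2-SVP, 4.9 eV, is smaller than the gap from the HOMO of partner B to the LUMO of partner A at B3LYP-D3(BJ)/def2-SVP, 5.8 eV.

The energies come last. Here, unless something else is named, barriers are counted from the separated molecules and given in electronic energy, in the gas phase, at ωB97M-V/def2-TZVP//B3LYP-D3(BJ)/def2-SVP. Across the whole step the calculation has a reaction energy of -29.0 kcal/mol in electronic energy between the separate, relaxed molecules of the two sides at ωB97M-V/def2-TZVP//B3LYP-D3(BJ)/def2-SVP in the gas phase. At this level, the ring closure is more exothermic than the forecaster assumed. For the cost of reaching the transition state, the 27.0 kcal/mol of electronic energy to distort partner A, the 18.8 kcal/mol of electronic energy to distort partner B and the electronic interaction energy of -31.7 kcal/mol between them add up to the barrier of 14.1 kcal/mol in electronic energy above the separated molecules at B3LYP-D3(BJ)/def2-SVP in the gas phase. The climb itself comes out as a barrier that comes to 21.4 kcal/mol in electronic energy above the separated molecules at ωB97M-V/def2-TZVP//B3LYP-D3(BJ)/def2-SVP in the gas phase. The blind forecast of 25.0 kcal/mol for the barrier in electronic energy above the separated molecules at ωB97M-V/def2-TZVP//B3LYP-D3(BJ)/def2-SVP in the gas phase turned out 3.6 kcal/mol too high.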